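What could the forecaster see, and what not? It saw the step as drawn, `C1CC([C@@H:4]([F:6])[CH2:1][SiH3:7])C1>>[F:6][SiH3:7].C1CC([CH:4]=[CH2:1])C1`, and it saw which bonds change. It also knew the level and the medium. It saw no number of the calculation.

The step drawn here, read from left to right, is a four-centre beta-elimination of a 2-substituted ethylsilane.

What can anyone read off this drawing? A ring of four carbons stands on the left and on the right, drawn alike on both sides. C4 bears that ring and F6. C1 is a methylene end that bears the silyl group around Si7. In the drawing, F6 leaves C4 and ends up on Si7. Si7-C1 breaks, C4-F6 breaks and Si7-F6 forms. C1-C4 rises to a double bond. Two separate molecules stand on the right, `F[SiH3]` and `C=CC1CCC1`.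

The drawing shows the two ends and nothing of the way between them. Three things have to be estimated: the height of the barrier, the lengths of the two breaking bonds at the saddle point, and the look of the transition state.

Take the barrier. The forecaster reasoned that a strong carbon-fluorine bond had to break. It argued that a four-centre arrangement with one silicon would have poor orbital overlap. From these two costs the forecaster inferred a figure for the barrier.

Then the lengths. The forecaster reasoned that silicon would expand its coordination readily. It expected Si7-C1 to be stretched only moderately at the saddle point. It thought that C4-F6 would have to be quite stretched for the double bond to develop.

Then the look of the whole. The forecaster pictured a geometry roughly midway between reactant and product. It judged the transition state to be central.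

Each of these guesses now needs its number, and each number needs its terms. Here they are: the level is ωB97M-V/def2-TZVP//B3LYP-D3(BJ)/def2-SVP in the gas phase and the energies are given in electronic energy with zero-point energy, unless something else is named; a barrier is counted from the minimum at the reactant end of the path.

How high is the climb, and does the answer depend on the method? In the calculation, the barrier in electronic energy with zero-point energy above the minimum at the reactant end of the path in the gas phase, always with the saddle point and the minima on both sides as optimised at B3LYP-D3(BJ)/def2-SVP, comes to 30.6 kcal/mol at B3LYP-D3(BJ)/def2-SVP, 34.3 kcal/mol at M06-2X/6-31G(d), 32.6 kcal/mol at PBE0-D3(BJ)/def2-SVP, 32.2 kcal/mol at ωB97X-D/6-311+G(d,p) and 27.9 kcal/mol at ωB97M-V/def2-TZVP. The blind forecast of 33.0 kcal/mol for the barrier in electronic energy with zero-point energy above the minimum at the reactant end of the path at ωB97M-V/def2-TZVP//B3LYP-D3(BJ)/def2-SVP in the gas phase lies 5.1 kcal/mol over the calculated value.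

What separates the two ends of the path? The step comes with a -16.2 kcal/mol reaction energy in electronic energy with zero-point energy between the minima at the two ends of the path at ωB97M-V/def2-TZVP//B3LYP-D3(BJ)/def2-SVP in the gas phase.

A bare molecule is a model too, so what does a surrounding continuum change? Going from the gas phase to a conductor-like polarizable continuum model of toluene at B3LYP-D3(BJ)/def2-SVP, in electronic energy, lowers the barrier, counted from the reactant at its lowest located minimum, by 1.9 kcal/mol, and going from the gas phase to the SMD (solvation model based on density) continuum model of toluene at B3LYP-D3(BJ)/def2-SVP, in electronic energy, lowers the barrier, counted from the reactant at its lowest located minimum, by 1.8 kcal/mol. For the second medium, going from the gas phase to a conductor-like polarizable continuum model of acetonitrile at B3LYP-D3(BJ)/def2-SVP, in electronic energy, lowers the barrier, counted from the reactant at its lowest located minimum, by 3.5 kcal/mol, and going from the gas phase to the SMD (solvation model based on density) continuum model of acetonitrile at B3LYP-D3(BJ)/def2-SVP, in electronic energy, lowers the barrier, counted from the reactant at its lowest located minimum, by 4.0 kcal/mol.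

Where do the atoms stand at the saddle point? Begin with the bond that ties silicon to the chain. The path opens with an Si7-C1 distance of 1.90 Å at the reactant end of the path and reaches an Si7-C1 distance of 2.10 Å at the transition state. The forecast of 2.15 Å for Si7-C1 is 0.05 Å longer than the calculated value and counts as a hit.

The bond that ties fluorine to the chain comes next. The optimised reactant has a C4-F6 distance of 1.40 Å at the reactant end of the path, and the saddle point has a C4-F6 distance of 1.94 Å at the transition state. As for this distance, the forecast of 1.95 Å for C4-F6 is 0.01 Å longer than the calculated value and counts as a hit.

The third distance belongs to the new bond. The saddle point holds an Si7-F6 distance of 1.87 Å, and the path ends with an Si7-F6 distance of 1.63 Å at the product end of the path.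

Lengths are one measure, and a second one is needed. The charges are IAO charges and the bond orders are of Wiberg's kind, in the IAO basis, at B3LYP-D3(BJ)/def2-SVP. What do the bonds look like by that measure? The saddle point carries Si7-F6 with a bond order of 0.35 at the transition state, Si7-C1 with a bond order of 0.55 and C4-F6 with a bond order of 0.28. Between the two carbons stands C1-C4 with a bond order of 1.33.

Where has the charge gone? Silicon appears as Si7 with a charge of 0.63 e at the reactant end of the path and then as Si7 with a charge of 0.80 e at the transition state. Fluorine appears as F6 with a charge of -0.34 e at the reactant end of the path and then as F6 with a charge of -0.53 e at the transition state.

How far has each bond come on its own scale? Si7-F6 has covered 49% of the way to its product bond order. Si7-C1 has covered 41% of the way to its product bond order. C4-F6 has covered 67% of the way to its product bond order. C4-F6 is further along than Si7-C1 at the transition state.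

And the three bonds as a group? The three forming and breaking bonds have made 52% of their change in bond order on average at the transition state, and the optimised saddle point has a synchronicity of 0.86 at the transition state. Along the whole route, the path has a single stage.

One question remains open, the look of the transition state. The blind forecast that the transition state would be central holds: the saddle point is central.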